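`C[C@@:7]1([C:6](=O)c2ccco2)[CH:4]=[CH:8][CH:9]=[CH:3]1`

Two groups share one ring carbon, C7, at the start of the reaction as drawn, `C[C@@:7]1([C:6](=O)c2ccco2)[CH:4]=[CH:8][CH:9]=[CH:3]1>>C[C:7]1=[CH:3][CH:9]=[CH:8][C@H:4]1[C:6](=O)c1ccco1`: a methyl group and an acyl group whose carbonyl carbon, C6, is joined to a furan ring at the carbon next to the furan oxygen. As drawn, from left to right, this step is a [1,5]-sigmatropic shift of an acyl group around a cyclopentadiene ring. The ring of the reactant holds five carbons in the order C7, C4, C8, C9, C3. C7 is the one ring carbon with four single bonds, and its two ring neighbours, C4 and C3, each bear one hydrogen, as do C8 and C9. The ring double bonds are C4-C8 and C9-C3, linked through the single bond C8-C9. On the reacting carbon C6 sit the carbonyl oxygen and the furan ring, and neither of these has a bond on the list of changes. The C6-C7 bond breaks. A new C6-C4 bond forms, between the carbonyl carbon and a ring neighbour of C7. Four ring bonds change in the same step. C4-C8 drops to a single bond. C9-C3 drops to a single bond. C7-C3 rises to a double bond. C8-C9 rises to a double bond. The product has a saturated ring carbon at C4, which bears its hydrogen and the acyl group, while C7 bears the methyl group and stands in the new double bond to C3. The stereo mark drawn at C7, which comes only from the atom labels, is gone, and the product is drawn with a stereocentre at C4.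

Both barriers are electronic energies in the gas phase, counted from the reactant at its lowest located minimum, on geometries from B3LYP-D3(BJ)/def2-SVP. The barrier of this step: 24.2 kcal/mol at B3LYP-D3(BJ)/def2-SVP; 24.5 kcal/mol at B3LYP-D3(BJ)/def2-TZVP; the move, +0.3 kcal/mol. Over 136 steps of the class, computed alike, that change has a median of +0.3 kcal/mol; its middle eight tenths run from -0.4 kcal/mol to +0.8 kcal/mol: this step lies inside that span. Between B3LYP-D3(BJ)/def2-SVP and B3LYP-D3(BJ)/def2-TZVP the class's median move is small, +0.3 kcal/mol: on a next step of this class computed alike it is the allowance that counts: 0.7 kcal/mol around the barrier at B3LYP-D3(BJ)/def2-SVP with the median added, as in eight of ten or more of these steps. For this step too the sum came within the allowance: 24.5 kcal/mol, 0.0 kcal/mol from its barrier at B3LYP-D3(BJ)/def2-TZVP; with nothing added the two barriers lie 0.3 kcal/mol apart; this step is itself among the 136 steps counted.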